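What can be read off the drawing before any energy is asked for? The reactant `N[CH:8]([CH:1]=O)[CH:5]=O` has a central carbon, C8, that carries an amino group and two formyl groups. One formyl carbon is C1, and it bears the hydrogen H1. The other formyl carbon is C5. The two formyl carbons are joined only through C8. The products are `N[CH:8]=[C:1]=O` and `O=[CH2:5]`, so the changes can be named from the drawing: C5-H1 forms, C1-H1 breaks, C8-C5 breaks, and C8-C1 rises to a double bond. The reacting atoms H1, C1, C8 and C5 make a ring of four atoms at the transition state.

What would one expect from these structures alone? The forecaster reasoned that a hydrogen passing between two carbons across so tight a ring should be costly. It reasoned that the amino group on the central carbon would help somewhat by loosening the carbon-carbon bond to the departing formyl unit. The forecaster judged that two bonds would be given up with little in return, so that the barrier should be high. It thought that the products would lie above the reactant, so that the transition state should be late. The forecaster pictured the carbon-carbon bond lengthening at the outset, with the hydrogen expected to leave its old carbon before it binds to the new one. To the forecaster the path would therefore run in two stages through a single transition state.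

A sceptic needs conventions before numbers. For the energies: unless something else is named, an energy here is an electronic energy at B3LYP-D3(BJ)/def2-SVP in the gas phase, and a barrier is counted from the minimum at the reactant end of the path. For the bonds: the bond orders are of Wiberg's kind, in the IAO basis.

Where do the atoms stand at the start of the stretch, and what has been paid there? The thing to look at is the distance from H1 to C5 beside the length of C8-C5: 1% into the stretch of the path in which the bonds change, the electronic energy at B3LYP-D3(BJ)/def2-SVP in the gas phase stands at 11.5 kcal/mol above the minimum at the reactant end of the path; C5-H1 is 2.66 Å long (bond order 0.00), C1-H1 is 1.12 Å long (0.90), C8-C5 is 1.72 Å long (0.78).

Which bond moves next? As for the sequence, along the path C8-C5 changes before C1-H1. For the new bond to hydrogen, along the path C5-H1 lags behind C8-C5. How are the changes spread over the stretch? C8-C5 reaches half of its change at 21% of the stretch of the path in which the bonds change. C1-H1 reaches half of its change at 80% of that stretch, and C5-H1 reaches half of its change at 81% of that stretch.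

Where is the top of the path? In the calculation, the transition state lies at 80% of that stretch. How high is it? The climb to the saddle point is a barrier in electronic energy above the minimum at the reactant end of the path at B3LYP-D3(BJ)/def2-SVP in the gas phase that comes to 57.9 kcal/mol. On the same geometries a second level yields a barrier in electronic energy above the minimum at the reactant end of the path at ωB97M-V/def2-TZVP//B3LYP-D3(BJ)/def2-SVP in the gas phase that comes to 66.8 kcal/mol.

What is left to look at beyond the top? The place of H1 between its two carbons, and the separation of C5 from C8, at the product end: 100% into the stretch of the path in which the bonds change, the electronic energy at B3LYP-D3(BJ)/def2-SVP in the gas phase stands at 44.7 kcal/mol above the minimum at the reactant end of the path; C5-H1 is 1.13 Å long (bond order 0.86), C1-H1 is 1.91 Å long (0.05), C8-C5 is 2.70 Å long (0.04).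

Now the forecast can be taken item by item. On the height: the blind forecast of 68.0 kcal/mol for the barrier in electronic energy above the minimum at the reactant end of the path at B3LYP-D3(BJ)/def2-SVP in the gas phase came out 10.1 kcal/mol too high. The blind forecast that the transition state would be late does not hold: judged by how far the bond changes have come, the transition state is central. As to the two bonds of H1, the forecast that C1-H1 would change before C5-H1 along the path stays open: the calculation does not settle it. Concerning the form of the path as a whole, the forecast that the path would run in two stages holds: the path runs in two stages through a single transition state, with no minimum between them.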